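The bonds that have to be made and broken carry their atom labels in the reaction as drawn: `N[C:9](O)=[O:6].O=[C:1](O)[NH2:7]>>N[C:9](O)([O:6][C:1](=O)O)[NH2:7]`. The class of this step gathers steps that start from two molecules, drawn from a public data set and recomputed at one level, in each of which, as here, a carbon-nitrogen bond forms, a carbon-oxygen bond forms, a carbon-nitrogen bond breaks and a carbon-oxygen double bond becomes a single bond. In the steps of one class the same bonds change and the same ones share an atom; the members have at most 10 non-hydrogen atoms.

What are the two molecules? Both are carbamic acid, a carbon bearing an amino group, a hydroxyl group and a doubly bonded oxygen; the labels alone tell them apart. In `N[C:9](O)=[O:6]` the reacting carbon is C9 and its doubly bonded oxygen is O6, while the amino group and the hydroxyl group on C9 carry no label. In `O=[C:1](O)[NH2:7]` the reacting carbon is C1 and the reacting nitrogen is N7, the nitrogen of its amino group. C1 also bears a hydroxyl group and a doubly bonded oxygen, neither of them labelled.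

Which bonds change? C9-N7 forms and O6-C1 forms. C1-N7 breaks. C9-O6 drops to a single bond. At the saddle point the reacting atoms C9, O6, C1 and N7 form a ring of four atoms.

What is new in the product? In `N[C:9](O)([O:6][C:1](=O)O)[NH2:7]` O6 bridges C9 and C1. C9 now bears two amino groups, one of them through N7, beside its hydroxyl group, and C1 bears no nitrogen.

In this class two molecules meet at the saddle point; its barriers here are measured from the separated molecules, at B3LYP-D3(BJ)/def2-SVP, on that level's own geometries and harmonic frequencies, each gas ideal at 1 atm, 298.15 K. From electronic to Gibbs free energy a barrier adds three changes: zero-point energy, thermal enthalpy, and entropy times minus the temperature. This step's barrier: 56.9 kcal/mol in electronic energy, 72.2 kcal/mol in free energy; the correction is +15.3 kcal/mol. By itself the entropy term is +15.1 kcal/mol: two molecules that moved freely are one unit at the saddle point, and that motion is now vibration. Over 120 counted steps of the class: a median correction of +14.0 kcal/mol, +11.8 kcal/mol to +15.4 kcal/mol for four in five; this step's correction lies inside that range. The rule to carry over: electronic barrier plus 14.0 kcal/mol gives the barrier in free energy, within 2.2 kcal/mol for at least four in five counted steps. Here: 70.9 kcal/mol by the sum, 72.2 kcal/mol by the calculation: 1.3 kcal/mol apart, inside the margin.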